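In `C[N+:1](C)([CH2:6][CH:4]=[CH2:5])[CH-:7][c:2]1ccccn1>>C[N:1](C)[C@@H:7]([CH2:5][CH:4]=[CH2:6])[c:2]1ccccn1`, the bond C5-C7 has to be made and the bond C6-N1 has to be broken. As drawn, from left to right, this step is a [2,3]-sigmatropic rearrangement of an allylic sulfonium or ammonium ylide. The reactant is neutral overall and carries formal charges on two neighbouring atoms: N1 is positive and C7 is negative. N1 bears two methyl groups, the allyl chain through C6, and C7. That chain runs from the methylene carbon C6 through C4 to the terminal methylene carbon C5, and its double bond lies between C4 and C5. C7 bears one hydrogen and is joined to C2, a carbon of the pyridine ring that stands next to the ring nitrogen. In the product, C5-C7 is the new bond, C4-C6 rises to a double bond, and C5-C4 drops to a single bond. C7 now bears N1, C2, C5 and its hydrogen, and it is drawn as a stereocentre. C5 is a methylene carbon, C6 is a terminal methylene end, and N1 is the uncharged nitrogen of a tertiary amine. In the steps of this class one molecule passes through the saddle point; either barrier is a height above the reactant at its lowest located minimum; energies, harmonic frequencies and geometries are from B3LYP-D3(BJ)/def2-SVP, gas phase. Vibrations keep half a quantum each even at absolute zero: the zero-point energy; its change on the way to the saddle point goes into the barrier. -1.1 kcal/mol: that is the correction of this step, whose barrier is 8.7 kcal/mol in electronic energy and 7.6 kcal/mol with zero-point energy. Counted over 67 of the class's steps, the correction has a median of -0.9 kcal/mol; the middle four fifths reach from -1.5 kcal/mol to -0.6 kcal/mol; the step told here lies inside that range. With only the electronic barrier of a further step in hand: take off 0.9 kcal/mol, keep 0.6 kcal/mol as margin; at least four of five counted steps lay inside. The rule's answer for this step is 7.8 kcal/mol, the calculated barrier 7.6 kcal/mol; they part by 0.2 kcal/mol: inside the margin.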